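`C=C[C:9](C(=O)OC)=[N+:3]=[N-:4].CS[C:8]#[C:2]C`

The diazo carbon C9 carries a vinyl group and a methyl ester, and N3 joins it to the terminal nitrogen N4. On the alkyne, C8 carries a thiomethyl group and C2 a methyl group. The labelled step is `C=C[C:9](C(=O)OC)=[N+:3]=[N-:4].CS[C:8]#[C:2]C>>C=C[C@@:9]1(C(=O)OC)[N:3]=[N:4][C:8](SC)=[C:2]1C`. The drawing has C9-C2 and N4-C8 as the two new bonds, and these close a ring of five atoms: C9, N3, N4, C8 and C2. As drawn, from left to right, this step is a 1,3-dipolar cycloaddition of a diazo compound to an alkyne.

From the structures one would expect the ester and the vinyl group to stabilise the diazo compound and to make C9 less nucleophilic. That should raise the barrier relative to a plain diazoalkane. The forecaster reasoned that the thiomethyl group would place electron density on C2 and leave C8 electron-poor. The forecaster judged the pairing of C9 with C2 and of N4 with C8 to be electronically mismatched. The same pairing should still be the easier orientation, since C8 would end up beside the small nitrogen N4 and away from the ester and vinyl groups on C9. The forecaster reasoned that the step would trade a carbon-carbon pi bond and the nitrogen-nitrogen triple-bond character of the diazo group (in the resonance form drawn, the C9-N3 double bond drops to a single bond) for two new bonds in a cyclic azo compound. Such a ring closure should release much energy, and the lost conjugation of the vinyl and ester groups with C9 should temper that release.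

To put numbers on the step, one convention comes first: what follows is electronic energy at ωB97M-V/def2-TZVP on geometries from B3LYP-D3(BJ)/def2-SVP in the gas phase, with each barrier counted from the separated molecules, wherever nothing else is named. For this saddle point the calculation gives a barrier that comes to 19.5 kcal/mol above the separated molecules, in electronic energy at ωB97M-V/def2-TZVP//B3LYP-D3(BJ)/def2-SVP in the gas phase. The blind forecast of 23.0 kcal/mol for the barrier in electronic energy above the separated molecules at ωB97M-V/def2-TZVP//B3LYP-D3(BJ)/def2-SVP in the gas phase lies 3.5 kcal/mol over the calculated value.

The same geometries can be carried to other levels. Side by side, the barrier in electronic energy above the separated molecules in the gas phase, always with the saddle point and the minima on both sides as optimised at B3LYP-D3(BJ)/def2-SVP, comes to 15.1 kcal/mol at B3LYP-D3(BJ)/def2-SVP, 20.6 kcal/mol at ωB97X-D/6-311+G(d,p), 19.4 kcal/mol at ωB97X-D/def2-SVP, 23.0 kcal/mol at ωB97X-D/def2-TZVP and 19.5 kcal/mol at ωB97M-V/def2-TZVP. Against the geometry's own level, from B3LYP-D3(BJ)/def2-SVP to ωB97X-D/def2-SVP//B3LYP-D3(BJ)/def2-SVP the barrier, counted from the separated molecules, rises by 4.3 kcal/mol; both barriers are in electronic energy in the gas phase. A second shift belongs to the next level: from B3LYP-D3(BJ)/def2-SVP to ωB97X-D/6-311+G(d,p)//B3LYP-D3(BJ)/def2-SVP the barrier, counted from the separated molecules, rises by 5.5 kcal/mol; both barriers are in electronic energy in the gas phase. The third shift completes the comparison: from B3LYP-D3(BJ)/def2-SVP to ωB97X-D/def2-TZVP//B3LYP-D3(BJ)/def2-SVP the barrier, counted from the separated molecules, rises by 7.9 kcal/mol; both barriers are in electronic energy in the gas phase.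

The path ends with a reaction energy that comes to -26.6 kcal/mol between the minima at the two ends of the path, in electronic energy at B3LYP-D3(BJ)/def2-SVP in the gas phase. The same two minima give a reaction energy that comes to -32.8 kcal/mol between the minima at the two ends of the path, in electronic energy at ωB97M-V/def2-TZVP//B3LYP-D3(BJ)/def2-SVP in the gas phase. The separated molecules give a reaction energy that comes to -43.0 kcal/mol between the separate, relaxed molecules of the two sides, in electronic energy at ωB97M-V/def2-TZVP//B3LYP-D3(BJ)/def2-SVP in the gas phase. The blind forecast of -40.0 kcal/mol for the reaction energy in electronic energy between the separate, relaxed molecules of the two sides at ωB97M-V/def2-TZVP//B3LYP-D3(BJ)/def2-SVP in the gas phase lies 3.0 kcal/mol over the calculated value.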